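`C[c:10]1[n:2][cH:3][cH:9][n:7][n:4]1.CC(=O)N[C:8](C)=[CH2:5]>>CC(=O)N[C@@:8]1(C)[C@:10]2(C)[N:2]=[CH:3][C@@H:9]([N:7]=[N:4]2)[CH2:5]1`

`C[c:10]1[n:2][cH:3][cH:9][n:7][n:4]1.C[C:8](C)=[CH2:5]>>C[C@:10]12[N:2]=[CH:3][C@H:9]([N:7]=[N:4]1)[CH2:5][C:8]2(C)C`

The two reactions drawn here belong to one class: read from left to right, each is a Diels-Alder reaction of an azine with an alkene or allene.

The single change: on C8 of the alkene, the acetamido member has an acetamido group, bound through its nitrogen, where the methyl member has a methyl group. Everything else in the two drawings is common. The azine is one molecule in both, a six-membered ring of three carbons and three nitrogens with one methyl substituent. Going round the ring, the atoms run C10, N2, C3, C9, N7, N4, and C10 bears that methyl. In each alkene, C8 is double-bonded to the methylene end C5 and also carries a methyl group that stays put in both members. Two bonds form, C10-C8 and C9-C5, and none breaks as drawn. C8-C5 drops to a single bond. In the azine ring, N4-N7 and N2-C3 rise to double bonds, while C10-N4, N7-C9, C10-N2 and C3-C9 drop to single bonds. The varied group sits directly on C8, an atom that gains a bond. Each product is bicyclic, with bridgeheads C10 and C9 joined by three two-atom bridges: N2-C3, N4-N7 and C8-C5. Its C8 bears a methyl and an acetamido group in the acetamido member, two methyl groups in the methyl member.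

Gaps of 1.0 kcal/mol or less are left uncalled; a barrier means, for both members, the height above the separated molecules; the barriers are given at B3LYP-D3(BJ)/def2-SVP, in the gas phase, all of them; no structure is optimised anew for the other kind of energy: geometries and harmonic frequencies are those of B3LYP-D3(BJ)/def2-SVP; a zero-point-corrected energy holds the electronic energy and the zero-point energy of the harmonic vibrations.

In electronic energy, the acetamido member has a barrier of 17.0 kcal/mol and the methyl member one of 18.7 kcal/mol; between the two lies a gap of 1.7 kcal/mol, the acetamido member being the lower.

The barriers in the zero-point-corrected energy are 18.6 kcal/mol for the acetamido member and 20.4 kcal/mol for the methyl member; between the two lies a gap of 1.8 kcal/mol, the acetamido member being the lower.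

The change from electronic energy to the zero-point-corrected energy moves the acetamido member's barrier by +1.6 kcal/mol and the methyl member's by +1.7 kcal/mol; the gap between the two, counted as the methyl member's barrier less the acetamido member's, changes from +1.7 kcal/mol to +1.8 kcal/mol, by 0.1 kcal/mol.

With 406 pairs of 314 reactions of this class counted, a gap moves by 0.2 kcal/mol in the median where a barrier moves by 1.7 kcal/mol (sizes alone), and by 0.4 kcal/mol or less in eight pairs of ten; of the 254 pairs whose gap is called in electronic energy, the order in the zero-point-corrected energy is the same in 242, the reverse in none and too close to call in 12; the count takes in this pair too.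

When a further pair of the class is taken up, the gap in the zero-point-corrected energy is usually found within 0.4 kcal/mol of the gap in electronic energy; a single barrier is another matter: its median move, 1.7 kcal/mol, is at least twice the gap's, 0.2 kcal/mol; these numbers are on the change of the kind of energy alone, not on how true the harmonic treatment is.

This pair's gap moves by 0.1 kcal/mol, within the allowance of 0.4 kcal/mol; the order of the two holds, with the acetamido member the lower in electronic energy as in the zero-point-corrected energy.

How often such an estimate holds was counted on some computed cases of the class; for further cases it may hold less often.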